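`O=[C:1]1[CH2:7][CH:5]=[CH:9][C@@H:4](c2c(F)c(F)c(F)c(F)c2F)[O:6]1>>O=[C:1]=[O:6].Fc1c(F)c(F)c(/[CH:4]=[CH:9]/[CH:5]=[CH2:7])c(F)c1F`

`O=[C:1]1[CH2:7][CH:5]=[CH:9][C@H:4](C2CCCC2)[O:6]1>>O=[C:1]=[O:6].C1CCC(/[CH:4]=[CH:9]/[CH:5]=[CH2:7])C1`

Read from left to right, both reactions drawn here are of one class: each is a retro-hetero-Diels-Alder loss of carbon dioxide from a 3,6-dihydro-2-pyranone to a diene.

The pentafluorophenyl member carries a pentafluorophenyl group on C4 where the cyclopentyl member carries a cyclopentyl group, and this is the one change between the two structures. Each reactant is a six-membered cyclic ester. In its ring, the carbonyl carbon C1 is bonded to the ring oxygen O6 and to the methylene carbon C7; C7 is bonded to C5, C5 is double-bonded to C9, and C9 is bonded to C4, which closes the ring through O6. Apart from the varied group, C4 bears one hydrogen and is a stereocentre. In both reactions two bonds break, C7-C1 and C4-O6, and no atoms that stand apart in the reactant become bonded. In the same step C7-C5 rises to a double bond, C9-C4 rises to a double bond, O6-C1 rises to a double bond, and C5-C9 drops to a single bond. The varied group sits directly on C4, an atom that loses a bond, and its own ring stays as drawn. Each reaction gives two products. One is carbon dioxide, the same in both, made of C1, its carbonyl oxygen and O6. The other is an open-chain diene on the carbon chain C7, C5, C9, C4, with a methylene end at C7 and the varied group at C4; its C9-C4 double bond is drawn trans, and C4 is no stereocentre there.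

A barrier means, for both members, the height above the reactant at its lowest located minimum; the barriers are told in electronic energy, in the gas phase; each structure is the one optimised at B3LYP-D3(BJ)/def2-SVP, whatever the level of its energy; gaps of 1.0 kcal/mol or less are left uncalled.

The pentafluorophenyl member comes to a barrier of 41.5 kcal/mol at M06-2X/def2-TZVP, the cyclopentyl member to one of 43.6 kcal/mol; the pentafluorophenyl member's is the lower by 2.1 kcal/mol.

The pentafluorophenyl member's barrier stands at 40.4 kcal/mol and the cyclopentyl member's at 42.5 kcal/mol at ωB97M-V/def2-TZVP: the pentafluorophenyl member has the lower one, by 2.1 kcal/mol.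

Going from M06-2X/def2-TZVP to ωB97M-V/def2-TZVP, the barrier of the pentafluorophenyl member moves by -1.1 kcal/mol, that of the cyclopentyl member by -1.1 kcal/mol: taken as the cyclopentyl member's barrier less the pentafluorophenyl member's, the gap is +2.1 kcal/mol before the change and after, no move to the tenth.

Taking the counted pairs of the class together, 387 pairs of 306 reactions, 1.5 kcal/mol is the median size of a barrier's move and 0.2 kcal/mol that of a gap's; eight of ten gaps move by 0.4 kcal/mol or less; among the 255 pairs with a called gap at M06-2X/def2-TZVP the order is the same at ωB97M-V/def2-TZVP for 243, the other way round for none and too close to call for 12; this pair is one of those counted.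

When a further pair of the class is taken up, carry the gap over from M06-2X/def2-TZVP to ωB97M-V/def2-TZVP unchanged and allow 0.4 kcal/mol, which covers eight cases of ten; a single barrier is another matter: its median move, 1.5 kcal/mol, is at least twice the gap's, 0.2 kcal/mol; these numbers are on the change of level alone, not on how true either level is.

For this pair the gap's move is 0.0 kcal/mol: within the 0.4 kcal/mol of eight in ten; the pentafluorophenyl member has the lower barrier at M06-2X/def2-TZVP and at ωB97M-V/def2-TZVP alike: the order holds.

How often such an estimate holds was counted on some computed cases of the class; for further cases it may hold less often.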